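`C=[CH:9]/[C:5](N)=[C:3](/N)O`

As drawn, C3 carries an amino group and a hydroxyl group, its double-bond partner C5 carries an amino group, and C9, joined to C5 by a single bond, carries H9 and a terminal methylene group: `C=[CH:9]/[C:5](N)=[C:3](/N)O>>C=[C:9]1[C:3](N)(O)[CH:5]1N`. The class of this step gathers steps that start from one molecule, drawn from a public data set and recomputed at one level, in each of which, as here, a carbon-carbon bond forms, a carbon-hydrogen bond forms, a carbon-hydrogen bond breaks and a carbon-carbon double bond becomes a single bond. For the class it counts which bonds change and which of them share an atom, nothing else in the molecule; no member has more than 9 non-hydrogen atoms. The reactant is an open chain of four carbon atoms with two double bonds, C3 to C5 and C9 to the unlabelled methylene carbon, and H9 is the one hydrogen on the three labelled carbons. Two bonds form and one breaks. The C9-H9 bond breaks, and H9 is bound to the neighbouring carbon in the new C5-H9 bond. In the same step C3, which is separated from C9 by C5 in the reactant, forms the new C3-C9 bond. C3-C5 drops to a single bond. At the saddle point the reacting atoms C3, C5, H9 and C9 form a ring of four atoms. The product holds a three-membered carbon ring of C3, C5 and C9: C3 now bears its amino and hydroxyl groups on a saturated ring carbon, C5 bears an amino group and the former H9, and C9 bears the methylene group outside the ring. The two barriers are taken from the minimum at the reactant end of the path; one level serves throughout, B3LYP-D3(BJ)/def2-SVP, for geometries and harmonic frequencies too; free energies are for an ideal gas at 1 atm, 298.15 K; in this class one molecule passes through the saddle point. To reach a free energy of activation the electronic barrier is corrected for zero-point energy, for thermal enthalpy and, through minus the temperature times its change, for entropy. The electronic barrier of this step, 98.2 kcal/mol, becomes 93.9 kcal/mol in free energy: the correction amounts to -4.3 kcal/mol. Four in five of 53 counted steps of the class show a correction from -4.1 kcal/mol to -1.1 kcal/mol, median -3.0 kcal/mol; this step's correction lies under that range. To estimate a further step of this class, take 3.0 kcal/mol off its electronic barrier and expect to be within 1.9 kcal/mol, as for at least four in five counted steps. Here: 95.2 kcal/mol with the median correction, 93.9 kcal/mol by the calculation: 1.3 kcal/mol apart, inside the margin; the margin is the longer of that range's two sides from the median, so a step beyond the end nearer the median can still lie inside it.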